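`C[C:2](=[O:1])/[CH:4]=[C:6](/c1cccnc1)[CH3:5]`

The carbonyl carbon C2 carries a methyl group and the oxygen O1, and it is joined to C4. C4 is double-bonded to C6. C6 bears a pyridine ring and the methyl carbon C5, which stands cis to the carbonyl group, and H5 is one of the hydrogens on C5. The step as drawn is `C[C:2](=[O:1])/[CH:4]=[C:6](/c1cccnc1)[CH3:5]>>C/[C:2]([OH:1])=[CH:4]/[C:6](c1cccnc1)=[CH2:5]`. H5-C5 breaks and H5-O1 forms. In the drawn structures C2-O1 drops to a single bond, C6-C4 drops to a single bond, C4-C2 rises to a double bond and C5-C6 rises to a double bond. The step drawn here, read from left to right, is a [1,5] sigmatropic shift of hydrogen from a methyl group, cis to the carbonyl group, to the oxygen of an enone or enal, giving a dienol.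

From these structures alone, the forecaster reasoned that the barrier would be set by the breaking of a strong bond, H5-C5, with no solvent or second molecule to relay the hydrogen. The forecaster reasoned that H5-C5 would be stronger than H5-O1 and that the dienol would lie above the ketone, so the transition state should be late. It reasoned that H5-C5 would have to be largely broken before H5-O1 was substantially made. The forecaster expected the pi system to reorganise throughout the motion of the hydrogen, with a single stage through one transition state and no hidden intermediate.

For the numbers along the path, the level is B3LYP-D3(BJ)/def2-SVP in the gas phase, the energies are given in electronic energy and a barrier is counted from the minimum at the reactant end of the path, unless something else is named. By bond order is meant the Wiberg bond order in the IAO basis. Attention goes to H5 between C5 and O1: 23% of the way along the stretch of the path in which the bonds change, the electronic energy at B3LYP-D3(BJ)/def2-SVP in the gas phase lies 17.5 kcal/mol above the minimum at the reactant end of the path; H5-O1 measures 1.55 Å (bond order 0.14), H5-C5 measures 1.14 Å (0.76).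

Where does the transition state lie? 42% of the stretch of the path in which the bonds change lies before the transition state. For the climb to this saddle point the calculation finds a barrier that comes to 28.7 kcal/mol above the minimum at the reactant end of the path, in electronic energy at ωB97M-V/def2-TZVP//B3LYP-D3(BJ)/def2-SVP in the gas phase. Beside it stands a barrier that comes to 26.3 kcal/mol above the minimum at the reactant end of the path, in electronic energy at B3LYP-D3(BJ)/def2-SVP in the gas phase. The blind forecast of 34.0 kcal/mol for the barrier in electronic energy above the minimum at the reactant end of the path at B3LYP-D3(BJ)/def2-SVP in the gas phase came out 7.7 kcal/mol too high. In terms of position, the blind forecast that the transition state would be late does not hold: early or late is judged here by the bond orders: on average the two forming and breaking bonds have come 53% of their way at the transition state (early under 40%, late over 60%), which makes it central; the place on the way, in per cent of the stretch, is a second measure.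

Do the two bonds to H5 change together or one after the other? H5-C5 and H5-O1 are about equally far along at the transition state. The blind forecast that H5-C5 would change before H5-O1 along the path stays open: the calculation does not settle it. For the shape of the path, the forecast that the path would run in one stage holds: the path runs in one stage.

Next along the path, attention returns to H5 between O1 and C5: 75% of the way along the stretch of the path in which the bonds change, the electronic energy at B3LYP-D3(BJ)/def2-SVP in the gas phase lies 17.1 kcal/mol above the minimum at the reactant end of the path; H5-O1 measures 0.99 Å (bond order 0.73), H5-C5 measures 1.74 Å (0.11). The point at 75% of that stretch is not the path's end: its energy stands 6.6 kcal/mol above the minimum at the product end of the path. The step has a 10.5 kcal/mol reaction energy between the minima at the two ends of the path, in electronic energy at B3LYP-D3(BJ)/def2-SVP in the gas phase.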